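Bonds to break and to remake in `C[C@H:5]1[CH:2]=[CH:9][CH2:7][N:8]=[N:6]1>>C/[CH:5]=[CH:2]/[CH:9]=[CH2:7].[N:8]#[N:6]`: C5-N6 and C7-N8 break, C5-C2 rises to a double bond, C9-C7 rises to a double bond, C2-C9 drops to a single bond, and N8-N6 rises to a triple bond. The step drawn here, read from left to right, is a retro-Diels-Alder loss of dinitrogen from a 3,6-dihydropyridazine to a diene.

Note to self on the reactant, `C[C@H:5]1[CH:2]=[CH:9][CH2:7][N:8]=[N:6]1`: one neutral molecule, a six-membered ring running C5, C2, C9, C7, N8, N6 and back to C5. The ring holds two double bonds as drawn, C2-C9 between two carbons and N8-N6 between the two adjacent nitrogens. C5 and C7 are the ring carbons bonded to nitrogen: C5 to N6, C7 to N8. C5 is a stereocentre, carrying a methyl group and one hydrogen beside its two ring bonds. C7 is a plain methylene with two hydrogens. C2 and C9 carry one hydrogen each. The methyl group is the one substituent on the ring, so C5 and C7 differ as drawn, and the two breaking bonds sit at different kinds of carbon.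

Products: two neutral molecules, `[CH2:7]=[CH:9]/[CH:2]=[CH:5]/C` and `[N:8]#[N:6]`. The open chain is new, a diene running C5, C2, C9, C7, with a trans double bond drawn at C5-C2. C5 now bears the methyl group, one hydrogen and no nitrogen, and it is a stereocentre no longer. C7 is a terminal methylene. N8 and N6 bear nothing but each other.

Counted from the reactant at its lowest located minimum: electronic energies, gas phase, geometries from B3LYP-D3(BJ)/def2-SVP throughout. This step's barrier reads 10.7 kcal/mol at M06-2X/def2-TZVP and 11.8 kcal/mol at ωB97M-V/def2-TZVP, a move by +1.1 kcal/mol. Over 326 steps of the class, computed alike, that change has a median of +1.1 kcal/mol; its middle eight tenths run from +0.9 kcal/mol to +1.5 kcal/mol: this step lies inside that span. A next step of this class computed alike: its barrier at M06-2X/def2-TZVP plus the class's median, give or take 0.4 kcal/mol, is what to expect at ωB97M-V/def2-TZVP: it held in eight of ten or more of these steps. On this step itself 10.7 kcal/mol with the median added gives 11.8 kcal/mol, 0.0 kcal/mol from the 11.8 kcal/mol at ωB97M-V/def2-TZVP: within that allowance.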